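`C[N:8]=[N+:7]=[N-:3].N#Cc1cccc([C:4]#[CH:5])c1>>C[n:8]1[n:7][n:3][c:4](-c2cccc(C#N)c2)[cH:5]1`

`C[N:8]=[N+:7]=[N-:3].c1coc([C:4]#[CH:5])n1>>C[n:8]1[n:7][n:3][c:4](-c2ncco2)[cH:5]1`

Taken from left to right as drawn, each of the two reactions is a 1,3-dipolar cycloaddition of an azide to an alkyne.

The one change between the two reactions is the group on C4: a 3-cyanophenyl ring in the 3-cyanophenyl member, an oxazol-2-yl ring in the oxazol-2-yl member. The left-hand side of each reaction holds two molecules: methyl azide, with the nitrogen chain N8, N7, N3 and the methyl group on N8, and a terminal alkyne, with its triple bond between C4 and C5. The right-hand side holds one molecule, a triazole whose five-membered ring runs through N8, N7, N3, C4 and C5. In both members the new bonds are N8-C5 and N3-C4. Gone as drawn are the triple bond C5-C4 and the two double bonds N8-N7 and N7-N3 of the azide chain; these three atom pairs remain joined as bonds of the ring. The changed group stands directly on C4 on both sides, on an alkyne carbon at the left and on a triazole ring carbon at the right, and C4 is an atom whose bonds change. In the oxazol-2-yl member, the ring carbon bonded to C4 lies between the oxygen and the nitrogen of the oxazole ring. In the 3-cyanophenyl member, the cyano group stands further off, at the meta position of the benzene ring relative to the carbon bonded to C4.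

Reaction energies are ranked with their signs, the more negative being the lower, and not ranked at 1.0 kcal/mol or less apart; one definition serves both members: right-hand side less left-hand side, taken between the separate, relaxed molecules of the two sides; reactants and products keep the structures optimised at B3LYP-D3(BJ)/def2-SVP, at whichever level their energy is computed; the reaction energies compared are electronic ones, for the gas phase. Taken at B3LYP/def2-SVP, the reaction energy is -71.7 kcal/mol in the 3-cyanophenyl member's case and -73.5 kcal/mol in the oxazol-2-yl member's: the oxazol-2-yl member is lower in reaction energy by 1.8 kcal/mol. For the reaction energy at B3LYP-D3(BJ)/def2-SVP the calculation returns -77.1 kcal/mol for the 3-cyanophenyl member and -78.3 kcal/mol for the oxazol-2-yl member: the oxazol-2-yl member is lower in reaction energy by 1.2 kcal/mol. The oxazol-2-yl member's reaction energy less the 3-cyanophenyl member's equals the energy of an exchange on paper, in which the oxazol-2-yl member's reaction runs forwards and the 3-cyanophenyl member's backwards. As the level changes, the 3-cyanophenyl member's reaction energy shifts by -5.4 kcal/mol, the oxazol-2-yl member's by -4.8 kcal/mol: the difference goes from -1.8 kcal/mol to -1.2 kcal/mol, a change of 0.6 kcal/mol. Within the class (697 counted pairs from 504 reactions), the median sizes are 6.4 kcal/mol for the shift of a reaction energy and 0.5 kcal/mol for the change of a difference; in eight pairs out of ten the change stays at 1.0 kcal/mol or less; for the 446 pairs that can be ranked at B3LYP/def2-SVP, the ranking at B3LYP-D3(BJ)/def2-SVP is the same in 388, reversed in 4 and too close to call in 54; this pair is one of the pairs counted for the class. For a pair of the class that was not counted, take the difference as it stands at B3LYP/def2-SVP and use that value at B3LYP-D3(BJ)/def2-SVP: eight pairs out of ten stay within 1.0 kcal/mol; the ranking is kept in 388 of 446 ranked pairs; single reaction energies are shifted at least twice as much, 6.4 kcal/mol against 0.5 kcal/mol in the median; whether either level is right in itself, these counts do not say. Held against that rule, this pair's difference changes by 0.6 kcal/mol, within the rule's 1.0 kcal/mol; and the oxazol-2-yl member keeps the lower reaction energy from B3LYP/def2-SVP to B3LYP-D3(BJ)/def2-SVP.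

How often such an estimate holds was counted on some computed cases of the class; for further cases it may hold less often.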